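Two bonds have to be made in `FC(F)[C:1]#[N+:2][S-:6].C[C:3](C)=[CH:5]C1CC1>>C[C:3]1(C)[S:6][N:2]=[C:1](C(F)F)[C@H:5]1C1CC1`: C1-C5 and S6-C3. Neither partner loses an atom and no bond breaks outright; the other changes are changes of bond order, in C1-N2 and in C5-C3. One partner, `FC(F)[C:1]#[N+:2][S-:6]`, is a nitrile sulfide: a chain of three atoms, C1, N2 and S6, with a triple bond between C1 and N2, a formal positive charge on N2 and a formal negative charge on S6. A difluoromethyl group stands on C1. The other partner, `C[C:3](C)=[CH:5]C1CC1`, is an alkene with a double bond between C5 and C3. C3 carries two methyl groups, and C5 carries one hydrogen and a cyclopropyl group. The two ends of the chain, C1 and S6, take up the new bonds, while N2 in the middle gains none. The two alkene carbons receive them, and the product `C[C:3]1(C)[S:6][N:2]=[C:1](C(F)F)[C@H:5]1C1CC1` shows the orientation: S6 sits on C3, the carbon with the two methyl groups, and C1 sits on C5, the carbon with the cyclopropyl group. Read atom by atom, C3 in the product bears two methyl groups, S6 and C5; S6 is joined to N2; N2 is double-bonded to C1; C1 keeps the difluoromethyl group and is joined to C5. The product as drawn holds a five-membered ring of one sulfur, one nitrogen and three carbons, and its formal charges are gone. C5 is the one stereocentre as drawn. The cyclopropyl group and the difluoromethyl group pass through the step unchanged as drawn. What remains to ask is how high the barrier of this step stands. No structure was relaxed in a solvent: each number there rests on single points at the gas-phase geometries and is set against the gas phase; energies are electronic, at B3LYP-D3(BJ)/def2-SVP, the barrier counted from the complex of the two partners; 0.5 kcal/mol or less counts as about the same. The calculation gives for this step a barrier of 9.6 kcal/mol in the gas phase. In the conductor-like model acetonitrile raises the barrier by 1.2 kcal/mol and toluene raises it by 0.6 kcal/mol. In SMD acetonitrile raises the barrier by 1.9 kcal/mol and toluene raises it by 1.2 kcal/mol. Between the conductor-like model and SMD the barrier differs most for acetonitrile: by 0.7 kcal/mol, SMD's being the higher. The charges are IAO charges. The labelled atoms are C1, which bears the difluoromethyl group, N2 and S6 of the chain, and C3 and C5 of the alkene; C1-C5 and S6-C3 form at them, C1-N2 goes from a triple to a double bond, and C5-C3 drops to a single bond. Signs aside, the labelled atoms bear 0.13 e more charge at the transition state than at the reactant end of the path. In every 100 steps computed alike whose labelled atoms bear over 0.10 e more charge, signs aside, at the transition state, acetonitrile in the conductor-like model lowers the barrier in 64, raises it in 15 and leaves it about the same in 21: this step belongs to the 15 with the higher barrier; in SMD acetonitrile raises this step's barrier.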